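Two new bonds have to be made in `COC(=O)[N:6]=[N+:2]=[N-:4].CC(=O)O[CH:3]=[CH2:7]>>COC(=O)[N:6]1[N:2]=[N:4][CH2:7][C@@H:3]1OC(C)=O`: N6-C3 and N4-C7. C3-C7 drops to a single bond. N6-N2 drops to a single bond. No atom leaves either molecule. N6 carries the ester group, C3 carries the acetate oxygen, and C7 is the methylene end. N6, N2, N4, C7 and C3 close a ring of five atoms in the drawn product.

As drawn, from left to right, this step is a 1,3-dipolar cycloaddition of an azide to an alkene.

I take this as one saddle point between two partners and one product. How high is it? Which number do I call the barrier? Which kind of energy do I use, and where do I start the count? I settle the convention now. What follows is electronic energy at ωB97M-V/def2-TZVP on geometries from B3LYP-D3(BJ)/def2-SVP in the gas phase, with each barrier counted from the separated molecules, wherever nothing else is named.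

I begin with the bare number. The calculation gives a barrier of 21.4 kcal/mol above the separated molecules, in electronic energy at ωB97M-V/def2-TZVP//B3LYP-D3(BJ)/def2-SVP in the gas phase. Now I walk through the kinds of energy, one at a time. Zero-point energy is the next term. With it I have a barrier of 22.6 kcal/mol above the separated molecules, in electronic energy with zero-point energy at ωB97M-V/def2-TZVP//B3LYP-D3(BJ)/def2-SVP in the gas phase. Enthalpy comes next, and I write down a barrier of 21.9 kcal/mol above the separated molecules, in enthalpy at ωB97M-V/def2-TZVP//B3LYP-D3(BJ)/def2-SVP in the gas phase. Then I take free energy with the harmonic treatment and note a barrier of 36.0 kcal/mol above the separated molecules, in free energy (harmonic, 1 atm) at ωB97M-V/def2-TZVP//B3LYP-D3(BJ)/def2-SVP in the gas phase. Now the low modes. Their treatment brings me to a barrier of 36.6 kcal/mol above the separated molecules, in free energy (low modes after Grimme, 1 atm) at ωB97M-V/def2-TZVP//B3LYP-D3(BJ)/def2-SVP in the gas phase.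

One thing remains on this line: the standard state. The standard state of a free energy for dissolved species is the reference concentration at which every species is counted, in place of a reference pressure. I switch to that state. The harmonic treatment now stands at a barrier of 34.1 kcal/mol above the separated molecules, in free energy (harmonic, 1 M) at ωB97M-V/def2-TZVP//B3LYP-D3(BJ)/def2-SVP in the gas phase. The low-mode treatment stands at a barrier of 34.7 kcal/mol above the separated molecules, in free energy (low modes after Grimme, 1 M) at ωB97M-V/def2-TZVP//B3LYP-D3(BJ)/def2-SVP in the gas phase.

All of these start from the separated molecules. Now I move the zero. The complex of the two partners is a starting point of its own. From it I read a barrier of 24.1 kcal/mol above the complex of the two partners, in electronic energy at ωB97M-V/def2-TZVP//B3LYP-D3(BJ)/def2-SVP in the gas phase. For the low-mode free energy I note a barrier of 25.8 kcal/mol above the complex of the two partners, in free energy (low modes after Grimme, 1 atm) at ωB97M-V/def2-TZVP//B3LYP-D3(BJ)/def2-SVP in the gas phase.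

Where does the step lead? The path has a -21.8 kcal/mol reaction energy between the minima at the two ends of the path, in electronic energy at B3LYP-D3(BJ)/def2-SVP in the gas phase. The step ends with a -28.6 kcal/mol reaction energy between the minima at the two ends of the path, in electronic energy at ωB97M-V/def2-TZVP//B3LYP-D3(BJ)/def2-SVP in the gas phase.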